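In the step `CC(=O)OCC[C:4]([C@H]1C(C)=C[C@@H](O)[C@H]2[C@H](O)[C@@H](C)CC[C@@H]21)=[O:7].[FeH2:3]<-1<-2(<-[P:6](CC[NH:1]1CC[P]2(C)C)(C)C)<-[C-]#[O+]>>CC(=O)OCC[C@@H:4]([C@H]1C(C)=C[C@@H](O)[C@H]2[C@H](O)[C@@H](C)CC[C@@H]21)[O-:7].[FeH+:3]<-1<-2(<-[C-]#[O+])<-[P](CC[NH:1]1CC[P:6]2(C)C)(C)C`, by the drawing, C4-H3a forms while Fe3-H3a breaks. The change drawn is a hydride transfer from iron to a carbonyl carbon, which gives an ion pair. At the start Fe3 carries carbon monoxide and an amine pincer with two dimethylphosphino arms. The iron centre also carries the hydrides H3b and H3a, and the amine nitrogen N1 of the pincer carries H1. The neural network potential OrbMol v2 yielded both energies and geometries. The acceptor is a ketone in which C4 bears O7, an acetoxyethyl chain and a fused bicyclic ring system, and that ring system carries hydroxyl groups, methyl groups and a carbon-carbon double bond. At the start the two drawn molecules lie together as a single complex. This is one step of the cycle, from a complex taken as formed. In the drawn end, O7 is an alkoxide oxygen and the iron centre is a cation that keeps H3b. The complex was taken as a singlet throughout.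

The forecaster saw the drawing, the kind of step, the method and a note on the starting form, and no number. The forecaster began at the metal: H3a looked unusually hydridic and easy to release, with H3b opposite it on Fe3, and although carbon monoxide withdrew some density, the electron-rich dimethylphosphino arms and the amine donor kept the iron rich. The small methyl groups on phosphorus seemed to leave the approach to H3a open. The forecaster reasoned that H1 on N1 was well placed for a hydrogen bond to O7, which would polarise the carbonyl before transfer and then hold the developing alkoxide, and it therefore judged the transfer outer-sphere and assisted, with H1 staying on N1. It judged the acceptor an ordinary dialkyl ketone rather than an activated one, and it reasoned that the branched, hindered ring-side carbon made C4 a modest electrophile with a somewhat crowded approach, while nearby hydroxyl groups or the acetoxy arm might add weak stabilisation to the oxygen. In the gas phase, charge separation seemed costly, and the cation left behind had an open site. Against this it weighed a tight ion pair, held by the hydrogen bond and electrostatics, and a newly gained carbon-hydrogen bond, and it expected a moderately uphill step. From an uphill step it reasoned to a somewhat late saddle point, with Fe3-H3a clearly stretched and C4-H3a well advanced.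

The calculation gives the geometry first. C4-H3a is 1.63 Å at the saddle point, and Fe3-H3a measures 1.66 Å in the transition state. The forecast of 1.55 Å for C4-H3a in the transition state came out 0.08 Å too short, and the forecast of 1.70 Å for Fe3-H3a at the saddle point lay 0.04 Å too long. O7···H1 measures 1.85 Å at the saddle point, and at the transition state N1-H1 reads 1.03 Å. O7-C4 reads 1.25 Å at the saddle point. At the saddle point Fe3-H3b measures 1.55 Å, and Fe3-P6 is 2.19 Å in the transition state. Fe3-N1 is 2.07 Å at the transition state. No bond lengths are given for the start and the end, as too few were checked. The energies come next. OrbMol v2 approximates ωB97M-V/def2-TZVPD; a small network taught at that level on similar steps corrected the electronic energies. Electronic energies hold no zero-point energy, and a hydrogen moves in this step. Gas-phase electronic energy is meant, measured from the first minimum. The step requires a climb of 10.3 kcal/mol to the saddle point. The start is one located arrangement of the partners, in one conformer, which need not be the lowest. The guess of 12.0 kcal/mol for the barrier lay 1.7 kcal/mol too high. Counted from the start, the final form is 6.7 kcal/mol higher, which leaves 3.6 kcal/mol for the reverse step. The guess of 5.0 kcal/mol for the end minus the start came out 1.7 kcal/mol too low. At the end H3a still bridges to Fe3, a contact that is not drawn. H1 stays on N1, and at the end it holds O7 in an ion pair, and its own move was not followed.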